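`CS[C:4](=[S:1])[O:6][CH2:5][CH2:3]N(C)C(C)=O`

Bonds to make and break, H3-S1, H3-C3 and C5-O6, all sit in this reaction: `CS[C:4](=[S:1])[O:6][CH2:5][CH2:3]N(C)C(C)=O>>CS[C:4]([SH:1])=[O:6].CC(=O)N(C)[CH:3]=[CH2:5]`. The step drawn here, read from left to right, is a Chugaev elimination.

Note to self, start with the reactant, `CS[C:4](=[S:1])[O:6][CH2:5][CH2:3]N(C)C(C)=O`, and keep the atoms straight. It is one molecule, a methyl xanthate. C4 carries a double bond to S1, a single bond to O6 and a methylthio group. O6 links C4 to C5, a methylene carbon. C5 is joined to C3, and C3 carries H3, one further hydrogen and the amide nitrogen. That nitrogen bears a methyl group and an acetyl group, and neither of those two groups has a bond on the list of changes. Along the chain, S1 and C3 each stand two bonds from O6, one on either side of it.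

Now the changes. H3-C3 breaks. C5-O6 breaks, and the one molecule becomes two. In the sulfur product, `CS[C:4](=[O:6])[SH:1]`, O6-C4 rises to a double bond and C4-S1 drops to a single bond. S1 now bears the former H3 through the new H3-S1 bond, and C4 keeps its methylthio group. In the amide product, `[CH2:5]=[CH:3]N(C)C(C)=O`, C3-C5 rises to a double bond. C3 now bears the amide nitrogen and one hydrogen, and C5 is a terminal methylene carbon.

Count for the notes: one bond forms, two bonds break, three bonds change order. At the saddle point the reacting atoms form a ring of six atoms: H3, S1, C4, O6, C5 and C3. The amide nitrogen and the methylthio group are attached to that ring and are not members of it.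

Both barriers count from the reactant at its lowest located minimum, at B3LYP-D3(BJ)/def2-SVP, with geometries and harmonic frequencies of that level, as an ideal gas at 298.15 K and 1 atm; in this class one molecule passes through the saddle point. Added here are the changes in zero-point energy and thermal enthalpy and the entropy term, which is minus the temperature times the change in entropy. In electronic energy 42.1 kcal/mol, in free energy 35.6 kcal/mol: this reaction's correction comes to -6.5 kcal/mol. By itself the entropy term is -1.8 kcal/mol: on one molecule's way to the saddle point, translation and nearly all rotation stay as they were. Four in five of 109 counted reactions of the class show a correction from -5.9 kcal/mol to -3.2 kcal/mol, median -4.8 kcal/mol; here it lies under that range. A margin of 1.6 kcal/mol around the electronic barrier less 4.8 kcal/mol took in at least four in five of these reactions: keep it for a further reaction. 42.1 kcal/mol less 4.8 kcal/mol leaves 37.3 kcal/mol; computed: 35.6 kcal/mol; the gap, 1.7 kcal/mol, lies outside the margin.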